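Which bonds have to be made and broken in `C[C:6]#[N+:7][CH2-:4].NC(=O)[CH:5]=[CH2:3]>>C[C:6]1=[N:7][CH2:4][CH2:3][C@@H:5]1C(N)=O`?

The step drawn here, read from left to right, is a 1,3-dipolar cycloaddition of a nitrile ylide to an alkene. C6-C5 and C4-C3 are the new bonds on the product side. C5-C3 drops to a single bond. No bond breaks as drawn.

What are the two molecules on the left? The nitrile ylide is a chain of three heavy atoms with a methyl group on its end: C6 holds a triple bond to the positively charged N7, and N7 is bonded to C4, a methylene end with the negative charge. The alkene is acrylamide, with C3 as its methylene end and C5 bearing one hydrogen and the amide group.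

What stands on the right? The product is one neutral molecule, a five-membered ring with one nitrogen in it. The ring sequence is C6, N7, C4, C3, C5. The triple bond of the ylide appears here as a double bond. C5 is a stereocentre, drawn in one configuration.

The geometries come from B3LYP-D3(BJ)/def2-SVP and stay the same at both levels; the comparison is of electronic energies in the gas phase; by reaction energy is meant the difference between the separate, relaxed molecules of the two sides. This step's reaction energy is -65.0 kcal/mol at B3LYP/def2-SVP and -71.9 kcal/mol at B3LYP-D3(BJ)/def2-SVP: a shift of -6.9 kcal/mol. Among the 262 steps counted for this class, the same change of level shifts the reaction energy by -7.4 kcal/mol in the median, by -9.0 kcal/mol to -6.1 kcal/mol in eight of ten; among those counted, this step lies inside that span. For a further step in this class, take 7.4 kcal/mol off its reaction energy at B3LYP/def2-SVP to estimate the one at B3LYP-D3(BJ)/def2-SVP, give or take 1.6 kcal/mol (how far that span reaches from its median); it is the shift's spread that the margin measures: how near either level comes to the true value is another matter. This step by the rule: -65.0 kcal/mol less 7.4 kcal/mol comes to -72.4 kcal/mol; the value computed at B3LYP-D3(BJ)/def2-SVP is -71.9 kcal/mol, 0.5 kcal/mol away, inside the margin.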